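`Cl/[CH:4]=[CH:3]/[CH:6]=[CH2:5].O=C1CCC[C:2](Cl)=[CH:1]1`

Two new bonds have to be made, C5-C1 and C4-C2, and nothing has to be broken outright. The four-carbon partner `Cl/[CH:4]=[CH:3]/[CH:6]=[CH2:5]` is a chain in which C4 bears a chlorine and is doubly bonded to C3, C3 is singly bonded to C6, and C6 is doubly bonded to the methylene end C5. The ring partner `O=C1CCC[C:2](Cl)=[CH:1]1` is a six-membered ketone whose double bond joins C1, next to the carbonyl carbon, to C2, which bears the second chlorine. The two ends of the chain, C5 and C4, meet the two carbons of that double bond. In the same step C5-C6 drops to a single bond, C3-C4 drops to a single bond, C1-C2 drops to a single bond, and C6-C3 rises to a double bond. The product `O=C1CCC[C@:2]2(Cl)[C@H:4](Cl)[CH:3]=[CH:6][CH2:5][C@H:1]12` holds a second six-membered carbon ring fused to the ketone ring along C1-C2, with a chlorine on each of the neighbouring carbons C2 and C4. At the saddle point the reacting atoms form a ring of six atoms, and its shape is endo. The saddle point and the minima on both sides were optimised at B3LYP-D3(BJ)/def2-SVP in the gas phase; every other level enters as a single point on those geometries.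

How high is the barrier of this step, and by how much does the number differ when another level evaluates the same set of geometries? As a convention for what comes next, energies are given in electronic energy at B3LYP-D3(BJ)/def2-SVP in the gas phase, unless something else is named, and a barrier is counted from the separated molecules.

The shifts come before the barriers themselves, taken level by level. With the dispersion term left off and another basis set, set against B3LYP-D3(BJ)/def2-SVP, B3LYP/6-31G(d)//B3LYP-D3(BJ)/def2-SVP raises the barrier, counted from the separated molecules, by 15.2 kcal/mol, both in electronic energy in the gas phase. For the next level in the series, set against B3LYP-D3(BJ)/def2-SVP, M06-2X/def2-TZVP//B3LYP-D3(BJ)/def2-SVP raises the barrier, counted from the separated molecules, by 7.4 kcal/mol, both in electronic energy in the gas phase. For the remaining level, set against B3LYP-D3(BJ)/def2-SVP, ωB97X-D/def2-SVP//B3LYP-D3(BJ)/def2-SVP raises the barrier, counted from the separated molecules, by 4.8 kcal/mol, both in electronic energy in the gas phase.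

The barriers themselves stand in the same order of levels. The geometry's own level yields a barrier in electronic energy above the separated molecules at B3LYP-D3(BJ)/def2-SVP in the gas phase that comes to 15.8 kcal/mol. The single point that comes next returns a barrier in electronic energy above the separated molecules at B3LYP/6-31G(d)//B3LYP-D3(BJ)/def2-SVP in the gas phase that comes to 31.0 kcal/mol. The third entry is a barrier in electronic energy above the separated molecules at M06-2X/def2-TZVP//B3LYP-D3(BJ)/def2-SVP in the gas phase that comes to 23.2 kcal/mol. The series closes with a barrier in electronic energy above the separated molecules at ωB97X-D/def2-SVP//B3LYP-D3(BJ)/def2-SVP in the gas phase that comes to 20.6 kcal/mol.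

What does each level find for the energy of the whole step, from the two separate reactants to the bicyclic product? For the geometry's own level the calculation finds a reaction energy in electronic energy between the separate, relaxed molecules of the two sides at B3LYP-D3(BJ)/def2-SVP in the gas phase that comes to -40.9 kcal/mol. The second level has a reaction energy in electronic energy between the separate, relaxed molecules of the two sides at B3LYP/6-31G(d)//B3LYP-D3(BJ)/def2-SVP in the gas phase that comes to -24.7 kcal/mol. The third level has a reaction energy in electronic energy between the separate, relaxed molecules of the two sides at M06-2X/def2-TZVP//B3LYP-D3(BJ)/def2-SVP in the gas phase that comes to -36.5 kcal/mol. The fourth level has a reaction energy in electronic energy between the separate, relaxed molecules of the two sides at ωB97X-D/def2-SVP//B3LYP-D3(BJ)/def2-SVP in the gas phase that comes to -46.3 kcal/mol.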